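`CC(=O)OC[C@:3]1([N+:9](=[O:5])[O-:4])CCCC[CH2:8]1`

The bonds H8-O4, to be made, and H8-C8 and C3-N9, to be broken, stand in this reaction: `CC(=O)OC[C@:3]1([N+:9](=[O:5])[O-:4])CCCC[CH2:8]1>>CC(=O)OC[C:3]1=[CH:8]CCCC1.[N:9](=[O:5])[OH:4]`. The step drawn here, read from left to right, is a five-centre loss of nitrous acid from a nitroalkane. The reactant `CC(=O)OC[C:3]1([N+:9](=[O:5])[O-:4])CCCC[CH2:8]1` is a cyclohexane with two substituents on one ring carbon, a nitro group and an acetoxymethyl group, whose oxygen carries an acetyl group as an ester. That ring carbon is C3, a quaternary centre that bears no hydrogen. Its ring neighbour C8 is a methylene carbon, and H8 is one of the two hydrogens on it. The nitro group is attached to C3 through N9, which is drawn with a formal positive charge. Of the two oxygens on N9, O4 is drawn with a formal negative charge and O5 with a double bond to N9. On the product side stand two separate neutral molecules. One of them, `CC(=O)OC[C:3]1=[CH:8]CCCC1`, is a cyclohexene with the acetoxymethyl group on an alkene carbon: C8-C3 rises to a double bond, and C8 is left with one hydrogen. The other, `[O:5]=[N:9][OH:4]`, is nitrous acid: N9 has left C3 with both oxygens, and O4 now holds the former H8, taken from C8. The geometries, the harmonic frequencies and the energies all come from one level, B3LYP-D3(BJ)/def2-SVP in the gas phase; for both reaction energies the reactant side's energy is taken off the product side's: a difference between the separate, relaxed molecules of the two sides; throughout this class one molecule becomes two. This step has an electronic reaction energy of 26.8 kcal/mol; with zero-point energy it stands at 22.6 kcal/mol: a correction of -4.2 kcal/mol. Every vibration keeps some energy even at absolute zero, its zero-point energy; where one molecule splits, some of its vibrations turn into translation and rotation of the two parts, which takes from the product side's zero-point energy. Across all classes, over 8,144 computed steps in which one molecule becomes two (none larger than 24 non-hydrogen atoms), the corrections have their median at -3.8 kcal/mol; -5.0 kcal/mol to -2.4 kcal/mol holds four in five; for a step whose class is not counted, that gives: electronic reaction energy less 3.8 kcal/mol, margin 1.4 kcal/mol. In this class by itself 66 steps are counted: a median correction of -4.3 kcal/mol, with four in five from -4.7 kcal/mol to -3.8 kcal/mol; this step lies inside that range. For a further step of the class: take 4.3 kcal/mol off its electronic reaction energy to obtain the one with zero-point energy; margin 0.5 kcal/mol (how far that range reaches from its median); the margins told here describe the correction's spread, not the reaction energy's accuracy. This step by the coarser rule: 23.0 kcal/mol, against 22.6 kcal/mol from the calculation, a gap of 0.4 kcal/mol, inside that rule's margin of 1.4 kcal/mol. The class's rule, worked likewise: 26.8 kcal/mol less 4.3 kcal/mol gives 22.5 kcal/mol, 0.1 kcal/mol from the computed 22.6 kcal/mol, inside the class's margin of 0.5 kcal/mol; here the class's rule comes nearer.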